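Look at what sits on the reacting atoms of the reactant, `CS[C:3](=[S:9])[O:4][C@@H:7](C)[CH2:6]C#N`. Which groups do you see? C3 carries three things: the methylthio group, the doubly bonded sulfur S9, and O4. O4 links C3 to C7, a stereocentre as drawn, which bears a methyl group and one hydrogen. Next door stands C6, a methylene carbon that carries the cyano group and two hydrogens, one of them named H6. So the molecule is a xanthate, with a sulfur at one end of the reacting chain and a hydrogen at the other. Now the right-hand side: `CS[C:3]([SH:9])=[O:4]` and `C/[CH:7]=[CH:6]\C#N`. As drawn, from left to right, this step is a Chugaev elimination.

Two molecules come out of one, so what has to happen? Go through the bonds with me. The H6-C6 bond breaks, and the H6-S9 bond forms. C7-O4 breaks as well, and this is the bond that cuts the molecule in two. Three further bonds change their order. C6-C7 rises to a double bond. O4-C3 rises to a double bond. C3-S9 drops to a single bond. How do the reacting atoms hang together at the saddle point? H6, S9, C3, O4, C7 and C6 form a ring of six atoms there. And what is new in the products? One is an alkene, with the methyl group on C7 and the cyano group on C6 drawn cis. The other has a carbonyl oxygen, O4, on C3, and S9 now bears the former H6.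

The geometries come from B3LYP-D3(BJ)/def2-SVP; the barriers, electronic energies in the gas phase, count from the reactant at its lowest located minimum. 36.2 kcal/mol at B3LYP-D3(BJ)/def2-SVP, 42.6 kcal/mol at ωB97M-V/def2-TZVP: this step's barrier moves by +6.4 kcal/mol between the two. For that change the class's median is +6.2 kcal/mol over 105 steps computed alike; eight of ten lie between +5.3 kcal/mol and +7.5 kcal/mol; this step lies inside that span. A next step of this class computed alike: its barrier at B3LYP-D3(BJ)/def2-SVP plus the class's median, give or take 1.3 kcal/mol, is what to expect at ωB97M-V/def2-TZVP: it held in eight of ten or more of these steps. For this step too the sum came within the allowance: 42.4 kcal/mol, 0.2 kcal/mol from its barrier at ωB97M-V/def2-TZVP; without the median added the miss is 6.4 kcal/mol; this step is itself among the 105 steps counted.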